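`C[N+:8](=[CH2:5])[CH2-:6].CO[C:1](C)=[CH2:7]`

The two bonds to be made are C5-C7 and C6-C1, and they are read from this drawing: `C[N+:8](=[CH2:5])[CH2-:6].CO[C:1](C)=[CH2:7]>>CO[C@@:1]1(C)[CH2:6][N:8](C)[CH2:5][CH2:7]1`.

The step drawn here, read from left to right, is a 1,3-dipolar cycloaddition of an azomethine ylide to an alkene.

In the ylide, N8 carries a methyl group and a formal plus charge; it is double-bonded to the methylene carbon C5 and single-bonded to C6, a methylene end with a formal minus charge. The other partner is an enol ether: C1 carries a methoxy group and a methyl group and is double-bonded to the methylene carbon C7. The product side is one neutral molecule, a pyrrolidine, whose five-membered ring runs N8, C5, C7, C1, C6 and back to N8. C5-N8 drops to a single bond, and C7-C1 drops to a single bond; no bond is gone outright. In the product, C1 is a ring carbon bearing the methoxy and methyl groups, drawn with one defined configuration, and C5, C6 and C7 are ring methylene carbons. N8 is a neutral ring nitrogen bearing a methyl group.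

The energies are electronic, in the gas phase; the geometries come from B3LYP-D3(BJ)/def2-SVP and stay the same at both levels; a reaction energy is the difference between the separate, relaxed molecules of the two sides. The reaction energy of this step is -63.9 kcal/mol at M06-2X/def2-TZVP, -67.7 kcal/mol at ωB97M-V/def2-TZVP: a shift of -3.8 kcal/mol. For this class (449 counted steps), the shift has its median at -4.5 kcal/mol; -5.3 kcal/mol to -3.6 kcal/mol holds eight of ten; this step, one of those counted, lies inside that span. Given a further step of the class, take 4.5 kcal/mol off the value at M06-2X/def2-TZVP, and the result estimates that step's reaction energy at ωB97M-V/def2-TZVP, with a margin of 0.9 kcal/mol (how far that span reaches from its median); the margin tells how well the one level can stand in for the other in this class, not how accurate either is. For this step the rule yields -63.9 kcal/mol less 4.5 kcal/mol, that is -68.4 kcal/mol, where ωB97M-V/def2-TZVP gives -67.7 kcal/mol, 0.7 kcal/mol away, inside the margin.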